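Start at the reactant end, with every bond still as drawn, and ask only what the drawing allows. The molecule is `C=[CH:1]/[N:5]=[C:3](/C)[CH:6](C)[OH:9]`. A vinyl group hangs on N5 through C1. N5 is doubly bonded to C3, C3 carries a methyl group and C6, and C6 carries a methyl group and the hydroxyl group made of O9 and H9. The products are `C[CH:6]=[O:9]`, `C[C:3]#[N:5]` and `C=[CH2:1]`.

What has to change to get there? H9 must leave O9 and end on C1: O9-H9 breaks, C1-H9 forms. C6-C3 breaks, and C1-N5 breaks. C6-O9 rises to a double bond, and C3-N5, drawn double in the reactant, is drawn triple in the nitrile. Tracing C1, H9, O9, C6, C3 and N5 round gives a ring of six reacting atoms at the transition state.

That leaves the things a drawing cannot tell. How high is the climb? Where on the path does the top lie? Do the four bonds change in one go or in separate stages?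

Two conventions are needed for what comes next. On energies, what follows is electronic energy at B3LYP-D3(BJ)/def2-SVP in the gas phase wherever nothing else is named, with each barrier counted from the minimum at the reactant end of the path. On bonds, the bond orders are of Wiberg's kind, in the IAO basis and the charges are IAO charges.

Now walk along the path. At a point on the way up, the thing to inspect is where H9 stands between O9 and C1, and what lengths C6-C3 and C1-N5 have: at 26% of the stretch of the path in which the bonds change the electronic energy at B3LYP-D3(BJ)/def2-SVP in the gas phase is 52.9 kcal/mol above the minimum at the reactant end of the path, with C1-H9 at 1.60 Å (bond order 0.15), O9-H9 at 1.00 Å (0.71), C6-C3 at 1.70 Å (0.86), C1-N5 at 1.83 Å (0.84).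

Where is the top? In the calculation, the transition state comes at 48% of the stretch of the path in which the bonds change. A position on the path is one measure; the state of the bonds is another, and judged by how far the bond changes have come, the transition state is late.

How high is it? The computed path has a barrier of 78.4 kcal/mol in electronic energy above the minimum at the reactant end of the path at B3LYP-D3(BJ)/def2-SVP in the gas phase. Does a second method on the same geometry leave that number alone? It yields a barrier of 86.9 kcal/mol in electronic energy above the minimum at the reactant end of the path at ωB97M-V/def2-TZVP//B3LYP-D3(BJ)/def2-SVP in the gas phase.

Which bonds have come how far at the top? For the hydrogen's two bonds, O9-H9 and C1-H9 are about equally far along at the transition state. Against the carbon-carbon bond, C1-H9 is further along than C6-C3 at the transition state, and at the transition state, C1-N5 is further along than C6-C3.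

Is there any pause between these changes? As for the shape of the path, along the path the bonds change in one stage.

Last, go to the product end of the stretch. What to check there is whether three fragments can be recognised from the four distances, and what the energy is: at 98% of the stretch of the path in which the bonds change the electronic energy at B3LYP-D3(BJ)/def2-SVP in the gas phase is 48.4 kcal/mol above the minimum at the reactant end of the path, with C1-H9 at 1.08 Å (bond order 0.91), O9-H9 at 1.84 Å (0.04), C6-C3 at 2.43 Å (0.06), C1-N5 at 2.31 Å (0.07).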